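Let us begin with what stands on the board. We write the step as `C[C:8](/[CH:4]=[CH:5]/c1c(F)c(F)c(F)c(F)c1F)=[N+:7]=[N-:3]>>C[C:8]1=[CH:4][C@@H:5](c2c(F)c(F)c(F)c(F)c2F)[N:3]=[N:7]1`. On the left, C8 carries a methyl group and the nitrogen N7, and N3 is the terminal nitrogen of the diazo unit. C8 is also bonded to C4, and C4 is double-bonded to C5, the carbon that bears the pentafluorophenyl ring. On the right, the methyl group is still on C8 and the aryl ring is still on C5. The product holds a five-membered ring. Reading across the arrow, the new bond C5-N3 closes that ring, C4-C8 rises to a double bond, and C5-C4 and C8-N7 each drop to a single bond. As drawn, from left to right, this step is a 1,5-electrocyclisation of a vinyldiazo compound to a 3H-pyrazole.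

Two things are open for us. How high is the saddle point on this path? And when we quote that height, how far does the number move from one kind of energy to the next?

We need a convention before any number: the level is ωB97M-V/def2-TZVP//B3LYP-D3(BJ)/def2-SVP in the gas phase, the energies are given in electronic energy and a barrier is counted from the minimum at the reactant end of the path, unless something else is named. The calculation finds a 22.5 kcal/mol barrier above the minimum at the reactant end of the path, in electronic energy at ωB97M-V/def2-TZVP//B3LYP-D3(BJ)/def2-SVP in the gas phase.

Now we walk through the kinds of energy, one at a time, starting from that bare electronic energy. With zero-point energy, the step has a 21.6 kcal/mol barrier above the minimum at the reactant end of the path, in electronic energy with zero-point energy at ωB97M-V/def2-TZVP//B3LYP-D3(BJ)/def2-SVP in the gas phase. Enthalpy is next, with a 20.9 kcal/mol barrier above the minimum at the reactant end of the path, in enthalpy at ωB97M-V/def2-TZVP//B3LYP-D3(BJ)/def2-SVP in the gas phase. As for the shift behind that value, going from electronic energy to enthalpy at B3LYP-D3(BJ)/def2-SVP in the gas phase lowers the barrier, counted from the minimum at the reactant end of the path, by 1.6 kcal/mol. Free energy in the harmonic treatment brings us to a 23.3 kcal/mol barrier above the minimum at the reactant end of the path, in free energy (harmonic, 1 atm) at ωB97M-V/def2-TZVP//B3LYP-D3(BJ)/def2-SVP in the gas phase. As for this kind of energy, going from electronic energy to free energy (harmonic, 1 atm) at B3LYP-D3(BJ)/def2-SVP in the gas phase moves the barrier, counted from the minimum at the reactant end of the path, by 0.8 kcal/mol: the two values count as about the same. Treating the low modes after Grimme, we arrive at a 22.7 kcal/mol barrier above the minimum at the reactant end of the path, in free energy (low modes after Grimme, 1 atm) at ωB97M-V/def2-TZVP//B3LYP-D3(BJ)/def2-SVP in the gas phase.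

One term remains on the board. The standard state is the reference concentration or pressure to which a free energy is referred, and for a dissolved species it is stated as a molarity. Moving to that reference, the harmonic treatment gives a 23.3 kcal/mol barrier above the minimum at the reactant end of the path, in free energy (harmonic, 1 M) at ωB97M-V/def2-TZVP//B3LYP-D3(BJ)/def2-SVP in the gas phase. With the low modes after Grimme, the same reference gives a 22.7 kcal/mol barrier above the minimum at the reactant end of the path, in free energy (low modes after Grimme, 1 M) at ωB97M-V/def2-TZVP//B3LYP-D3(BJ)/def2-SVP in the gas phase.

Where does this step lead? The path ends on a reaction energy of -1.4 kcal/mol between the minima at the two ends of the path, in electronic energy at B3LYP-D3(BJ)/def2-SVP in the gas phase. The step shows a reaction energy of -11.8 kcal/mol between the minima at the two ends of the path, in electronic energy at ωB97M-V/def2-TZVP//B3LYP-D3(BJ)/def2-SVP in the gas phase.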